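Which groups sit on or next to the reacting atoms in `O=[C:8]=[CH2:5].COC[C:4]#[CH:1]>>COC[C:4]1=[CH:1][CH2:5][C:8]1=O`?

As drawn, from left to right, this step is a [2+2] cycloaddition of a ketene with an alkyne to a cyclobutenone.

What does the ketene bring to the step? Its reacting atoms are C5 and C8, joined to each other by a double bond. C5 is a methylene end and carries two hydrogens and nothing else. C8 carries the oxygen through a second double bond and has no hydrogen at all.

What does the alkyne bring? Its reacting atoms are C4 and C1, joined by a triple bond. C1 is the terminal carbon and carries one hydrogen. C4 carries the methoxymethyl group: a methylene carbon stands directly on C4, the ether oxygen stands next to that methylene carbon, and a methyl group closes the chain. This chain is drawn the same on both sides of the arrow.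

Which atoms of the two molecules become bonded? C5-C1 forms, joining the methylene end of the ketene to the hydrogen-bearing end of the alkyne. C8-C4 forms, joining the carbon that bears the oxygen to the carbon that bears the methoxymethyl group.

What becomes of the multiple bonds between the reacting atoms? C5-C8 drops to a single bond. C4-C1 goes from a triple bond to a double bond. The carbon-oxygen double bond on C8 is drawn unchanged.

What is new in the product `COC[C:4]1=[CH:1][CH2:5][C:8]1=O`? It holds a four-membered ring. C1 keeps its hydrogen and C4 its methoxymethyl group across the double bond of that ring, C5 is a ring methylene with both its hydrogens, and C8 is the ring carbon of the ketone.

Counted from the separated molecules; in this class two molecules meet at the saddle point; all at B3LYP-D3(BJ)/def2-SVP, geometries and harmonic frequencies too, as ideal gases at 298.15 K and 1 atm each. Added here are the changes in zero-point energy and thermal enthalpy and the entropy term, which is minus the temperature times the change in entropy. This reaction's barrier: 23.4 kcal/mol in electronic energy, 36.1 kcal/mol in free energy; the correction is +12.7 kcal/mol. The entropy term alone comes to +11.9 kcal/mol: at the saddle point two molecules move as one unit, and free motion has turned into vibration. In the 70 reactions counted for this class the median correction is +11.9 kcal/mol, four in five from +10.2 kcal/mol to +13.6 kcal/mol; here it lies inside that range. For a further reaction of the class: its electronic barrier plus 11.9 kcal/mol, margin 1.7 kcal/mol: enough in at least four of five counted reactions. For this reaction the sum is 35.3 kcal/mol, the computed barrier 36.1 kcal/mol: a gap of 0.8 kcal/mol, inside the margin.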